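`[CH:7]#[CH:5].C[CH2:6][CH2:2]N`

Notes to self on the double hydrogen transfer from propylamine to acetylene. The ring of reacting atoms at the saddle point has six members: C2, H2, C5, C7, H6 and C6. Written out with labels, the step is `[CH:7]#[CH:5].C[CH2:6][CH2:2]N>>[CH2:5]=[CH2:7].C/[CH:6]=[CH:2]\N`.

Reading the drawn structures: the amine `C[CH2:6][CH2:2]N` carries H2 on C2, the carbon that bears the amino group, and H6 on the neighbouring C6, which bears the methyl group. The alkyne `[CH:7]#[CH:5]` offers its two carbons, C5 and C7. Two bonds break, C2-H2 and C6-H6. Two bonds form, C5-H2 and C7-H6. What remains of the amine is `C/[CH:6]=[CH:2]\N`, where C2-C6 rises to a double bond. The alkyne ends as `C=C`.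

All structures, meaning the saddle point and the minima on both sides of it, were optimised at B3LYP-D3(BJ)/def2-SVP in the gas phase. The other levels are single points on those same structures. That is the thing to keep in mind when I quote any of these values later.

The open questions are these. How high is the barrier at the level that gave the geometries? What do the other two levels say for the same structures? How many kilocalories lie between them? What is the share of the dispersion term?

Convention for these notes: unless something else is named, an energy here is an electronic energy at B3LYP-D3(BJ)/def2-SVP in the gas phase, and a barrier is counted from the separated molecules.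

Barriers, taking the two related levels and then the third one: keeping the structures of the saddle point and of the minima on both sides as B3LYP-D3(BJ)/def2-SVP gave them, the barrier in electronic energy above the separated molecules in the gas phase is 35.5 kcal/mol at B3LYP-D3(BJ)/def2-SVP, 39.6 kcal/mol at B3LYP/def2-SVP and 46.1 kcal/mol at ωB97M-V/def2-TZVP.

Now the reaction energies, in the same order of levels. The geometry's own level yields a reaction energy in electronic energy between the separate, relaxed molecules of the two sides at B3LYP-D3(BJ)/def2-SVP in the gas phase that comes to -23.8 kcal/mol. Leaving the dispersion term out, I get a reaction energy in electronic energy between the separate, relaxed molecules of the two sides at B3LYP/def2-SVP//B3LYP-D3(BJ)/def2-SVP in the gas phase that comes to -24.0 kcal/mol. The third level has a reaction energy in electronic energy between the separate, relaxed molecules of the two sides at ωB97M-V/def2-TZVP//B3LYP-D3(BJ)/def2-SVP in the gas phase that comes to -19.7 kcal/mol.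

Then the shifts of the barrier against the geometry's own level. On the dispersion term: at B3LYP-D3(BJ)/def2-SVP, in electronic energy, the D3(BJ) dispersion term lowers the barrier, counted from the separated molecules, by 4.2 kcal/mol. For the third level, in electronic energy in the gas phase, the change from B3LYP-D3(BJ)/def2-SVP to ωB97M-V/def2-TZVP//B3LYP-D3(BJ)/def2-SVP raises the barrier, counted from the separated molecules, by 10.6 kcal/mol.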